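How high is the barrier to turning the ring-to-ring bond in each of these molecules? The answer starts at the drawings. Molecule A is `c1(OC)c[c:4](-[c:6]2[n:8](-[c:3]3[c:7](Cl)cc(Cl)c[cH:5]3)[n:1]cn2)cc(OC)c1OC`, where N8-C3 joins a triazole ring to a dichlorophenyl ring, and the triazole also carries a trimethoxyphenyl ring through C6-C4. Molecule B is `c1cc(-[c:13]2nn([cH:10][c:12]2-[c:16]2[n:15]([CH2:17]C#C)c3ccccc3[n:9]2)-c2ccccc2)ccc1Br`, where C16-C12 joins a benzimidazole unit to a pyrazole ring; that pyrazole carries a bromophenyl ring on C13 and a phenyl ring on one of its nitrogens, and N15 carries a propargyl group. Both geometries and energies come from a neural network potential, OrbMol v2. Both molecules have one axis between aromatic rings, with four ring atoms beside it, and one of those four carries an aryl ring. The step, each time, is a turn about the bond linking two aromatic rings, through the plane. The axes differ in their ends: molecule A links a ring nitrogen to a carbon of a six-membered ring, and molecule B links two carbons, each in a five-membered ring.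

Take molecule A first. Next to the axis of molecule A, C7 bears a chlorine, C5 bears a hydrogen, C6 bears an aryl ring and N1 is bare. At the transition state C6 of molecule A faces C5 and N1 faces C7. The twist about N8-C3 of molecule A reads 0° in the transition structure, against about 75° in the first minimum and about 80° in the second minimum. At the transition state, where C6 of molecule A meets C5, C4···H5 is down to 2.21 Å. A turn about C4-C6 of molecule A comes with the motion. With the geometry read, the energy follows. Barriers start from the starting form, in gas-phase electronic energy. The turn crosses a saddle point 12.3 kcal/mol above the start for molecule A. One starting conformer of each molecule was followed. The end of molecule A lies at 0.1 kcal/mol against the start, which counts as level. The potential stands in for ωB97M-V in def2-TZVPD.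

Now take the second drawing. Of the four atoms beside the axis of molecule B, C13 bears an aryl ring, C10 bears a hydrogen, N15 bears a methylene carbon and N9 is bare. Going through the plane brings N15 of molecule B past C10 and N9 past C13. The angle between the two ring planes of molecule B goes from about 60° in the first minimum to 15° at the saddle and to about 45° in the second minimum. On the edge where N15 of molecule B faces C10, the closest contact at the transition state is H17···H10 at 2.06 Å. The group joined through C17-N15 of molecule B turns as well. Here the path goes over a saddle point 6.5 kcal/mol above the start for molecule B. The step of molecule B ends 2.7 kcal/mol above its start. A single transition state was located per molecule, and others may exist.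

The exam answer now sets the two figures together. Molecule A has the higher barrier, 5.8 kcal/mol above that of molecule B. Each axis sits in its own framework, a triazole with a dichlorophenyl ring in one drawing and a benzimidazole with a pyrazole in the other. These are different molecules, so a gap in barrier need not come from the axis alone.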